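Two bonds have to be made in `C/[CH:6]=[N+:4](/C)[O-:3].CC(=O)OCC[C:8]#[CH:9]>>CC(=O)OCC[C:8]1=[CH:9][C@H:6](C)[N:4](C)[O:3]1`: C6-C9 and O3-C8. Take a moment with the drawing and you will see what else happens to the atoms around them. C6-N4 drops to a single bond, drawn double on the left and single in the product. C9-C8, drawn triple on the left, ends up as the double bond of the new ring. Nothing in the drawing has to break apart: N4 and O3 stay bonded on both sides of the arrow.

What do those two new bonds build? Walk round the atoms with me: O3, N4, C6, C9, C8, and back to O3. That is a ring of one oxygen, one nitrogen and three carbons. In every member of this series the reacting atoms form a ring of five atoms at the transition state, and the same labelled atoms take part each time.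

Now look at the two partners. One of them never changes: it is `C/[CH:6]=[N+:4](/C)[O-:3]`, with a formal plus charge on N4, a formal minus charge on O3, and a methyl group on each of C6 and N4. The other is a terminal alkyne. C9 holds a hydrogen, and C8 holds a chain. That chain is the one thing that varies, and you have five versions of it.

Where does the variation sit? In each of the five alkynes, C8 is bonded to a methylene, and the varied group hangs on that methylene. The group is bonded to none of the reacting atoms, and its attachment atom lies two bonds from C8.

How would you sort the five? Try the atom that the methylene holds. The isopropoxy member, `C#CCOC(C)C`, has an oxygen there, and the other four have a carbon. The ethoxycarbonyl member, `C#CCC(=O)OCC`, puts a carbonyl carbon on the methylene. The 1,3-dioxolan-2-yl member, `C#CCC1OCCO1`, puts there a carbon bearing two oxygens, inside a ring of five atoms of its own. The acetoxymethyl member, `C#CCCOC(C)=O`, and the (methoxycarbonyl)methyl member, `C#CCCC(=O)OC`, both put a second methylene there. Beyond that second methylene, the acetoxymethyl member has the single-bonded oxygen of its ester group, and the (methoxycarbonyl)methyl member has the carbonyl carbon of its ester group.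

You can also sort them by the function they carry. Three members hold an ester group: ethoxycarbonyl, acetoxymethyl and (methoxycarbonyl)methyl. The isopropoxy member and the 1,3-dioxolan-2-yl member hold single-bonded oxygens, one in the first and two in the second.

Two questions are open now. How high is the climb to the transition state for each member? And what else changes from member to member along with that climb?

One convention comes in here, ahead of any energy: unless the sentence names something else, read every energy as electronic energy at ωB97M-V/def2-TZVP on geometries from B3LYP-D3(BJ)/def2-SVP in the gas phase and every barrier as measured from the separated molecules.

Which alkyne has the lowest climb? The lowest barrier in electronic energy above the separated molecules at ωB97M-V/def2-TZVP//B3LYP-D3(BJ)/def2-SVP in the gas phase in the series is 11.2 kcal/mol, for the ethoxycarbonyl member. Now take a pair from different groups of our sorting, one with an ester group and one with a single ether oxygen: the barrier in electronic energy above the separated molecules at ωB97M-V/def2-TZVP//B3LYP-D3(BJ)/def2-SVP in the gas phase for the acetoxymethyl member, 12.3 kcal/mol, and that for the isopropoxy member, 12.9 kcal/mol, are about the same. And the remaining two? The barrier in electronic energy above the separated molecules at ωB97M-V/def2-TZVP//B3LYP-D3(BJ)/def2-SVP in the gas phase for the 1,3-dioxolan-2-yl member, 13.6 kcal/mol, is higher than that for the (methoxycarbonyl)methyl member, 12.5 kcal/mol. Between the five stands a range of 2.4 kcal/mol between the lowest and the highest value of the barrier in electronic energy above the separated molecules at ωB97M-V/def2-TZVP//B3LYP-D3(BJ)/def2-SVP in the gas phase in the series. Put the same question to the method that built the geometries, and the calculation brings a range of 2.2 kcal/mol between the lowest and the highest value of the barrier in electronic energy above the separated molecules at B3LYP-D3(BJ)/def2-SVP in the gas phase in the series.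

Now the reaction energies. Does this quantity change from member to member along with the barrier? In rising order of the reaction energy in electronic energy between the separate, relaxed molecules of the two sides at ωB97M-V/def2-TZVP//B3LYP-D3(BJ)/def2-SVP in the gas phase: the ethoxycarbonyl member, -52.0 kcal/mol; the isopropoxy member, -50.9 kcal/mol, and the (methoxycarbonyl)methyl member, -50.7 kcal/mol, and the acetoxymethyl member, -50.7 kcal/mol, and the 1,3-dioxolan-2-yl member, -50.1 kcal/mol, about the same.

Let us go to the transition states themselves, and there you need a second convention: by bond order is meant the Wiberg bond order in the IAO basis, by charge the IAO charge, at B3LYP-D3(BJ)/def2-SVP.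

How far along the path do the five saddle points lie? The transition state is early in all five members.

What distances do the two new bonds have at that point? Start with the three members that hold an ester group, where the optimised structures have C6-C9 at 2.17 Å and O3-C8 at 2.15 Å at the transition state of the ethoxycarbonyl member, C6-C9 at 2.16 Å and O3-C8 at 2.14 Å at the transition state of the acetoxymethyl member and C6-C9 at 2.15 Å and O3-C8 at 2.18 Å at the transition state of the (methoxycarbonyl)methyl member. The remaining pair has C6-C9 at 2.17 Å and O3-C8 at 2.18 Å at the transition state of the isopropoxy member and C6-C9 at 2.15 Å and O3-C8 at 2.17 Å at the transition state of the 1,3-dioxolan-2-yl member.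

The last question is about charge, and here the members are the contrast, each set beside the others. Begin with C8, the carbon that holds the chain and receives O3. For the three ester-bearing members the calculation places 0.03 e on C8 at the transition state of the ethoxycarbonyl member, 0.02 e on C8 at the transition state of the acetoxymethyl member and 0.01 e on C8 at the transition state of the (methoxycarbonyl)methyl member. The other pair carries 0.01 e on C8 at the transition state of the isopropoxy member and 0.02 e on C8 at the transition state of the 1,3-dioxolan-2-yl member.

What about the oxygen that attacks C8? Look at the ethoxycarbonyl member and the 1,3-dioxolan-2-yl member: the structures hold -0.46 e on O3 at the transition state of the ethoxycarbonyl member and -0.47 e on O3 at the transition state of the 1,3-dioxolan-2-yl member.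

And the two carbons that meet in C6-C9? For the same pair you find -0.01 e on C6 at the transition state of the ethoxycarbonyl member with -0.27 e on C9, and then -0.01 e on C6 at the transition state of the 1,3-dioxolan-2-yl member with -0.28 e on C9.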